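`CCO/[CH:9]=[CH:2]/[CH2:5][O:7][C:8](N(C)C)=[CH2:6]`

Two bonds carry this step. C6-C9 forms, and O7-C5 breaks. The starting molecule is `CCO/[CH:9]=[CH:2]/[CH2:5][O:7][C:8](N(C)C)=[CH2:6]`, and the molecule it turns into is `CCO[C@@H:9]([CH2:6][C:8](N(C)C)=[O:7])[CH:2]=[CH2:5]`.

What happens to the bonds in between? In the reactant, C6 is the methylene end of a double bond to C8, the carbon that bears the dimethylamino group and O7. C6-C8 drops to a single bond. C8-O7 rises to a double bond, so that C8 ends as the carbonyl carbon of an amide. On the other side of the chain, C2-C9 drops to a single bond and C5-C2 rises to a double bond. C9 keeps its ethoxy group throughout and becomes a stereocentre in the product, while C5 ends as a terminal methylene carbon.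

What shape does the saddle point take? The reacting atoms C6, C8, O7, C5, C2 and C9 form a ring of six atoms there, and the calculation finds it as a chair. This saddle point and the minima on both sides of it were optimised at B3LYP-D3(BJ)/def2-SVP in the gas phase.

How high is the barrier at the level of the geometries, and what do two other levels make of the same structures? A convention comes before any energy: what follows is electronic energy at B3LYP-D3(BJ)/def2-SVP in the gas phase wherever nothing else is named, with each barrier counted from the reactant at its lowest located minimum.

As for the barriers, with the saddle point and the minima on both sides kept as optimised at B3LYP-D3(BJ)/def2-SVP, the barrier in electronic energy above the reactant at its lowest located minimum in the gas phase comes to 19.4 kcal/mol at B3LYP-D3(BJ)/def2-SVP, 22.5 kcal/mol at PBE0-D3(BJ)/def2-SVP and 25.9 kcal/mol at ωB97X-D/def2-SVP.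

What does each level give for the reaction energy? The geometry's own level yields a -29.6 kcal/mol reaction energy in electronic energy between the separate, relaxed molecules of the two sides at B3LYP-D3(BJ)/def2-SVP in the gas phase. Next stands a -30.3 kcal/mol reaction energy in electronic energy between the separate, relaxed molecules of the two sides at PBE0-D3(BJ)/def2-SVP//B3LYP-D3(BJ)/def2-SVP in the gas phase. The third value is a -31.4 kcal/mol reaction energy in electronic energy between the separate, relaxed molecules of the two sides at ωB97X-D/def2-SVP//B3LYP-D3(BJ)/def2-SVP in the gas phase.

How large is each shift of the barrier against the geometry's own level? In electronic energy in the gas phase, the change from B3LYP-D3(BJ)/def2-SVP to PBE0-D3(BJ)/def2-SVP//B3LYP-D3(BJ)/def2-SVP raises the barrier, counted from the reactant at its lowest located minimum, by 3.0 kcal/mol. In electronic energy in the gas phase, the change from B3LYP-D3(BJ)/def2-SVP to ωB97X-D/def2-SVP//B3LYP-D3(BJ)/def2-SVP raises the barrier, counted from the reactant at its lowest located minimum, by 6.5 kcal/mol.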